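The forecaster could see the structures, the bonds that change, the level and the medium. It could see no number of the calculation. I start from the same place. The reaction as drawn is `[H]/N=[N:5]/[CH:3](C)C.N[CH:6]=[O:2]>>[H]/N=[N:5]\[CH:6](N)[O:2][CH:3](C)C`. Partner A is `N[CH:6]=[O:2]`, which bears O2 and C6, and partner B is `[H]/N=[N:5]/[CH:3](C)C`, which bears C3 and N5.

I read the drawing first. In partner B, C3 carries two methyl groups and is bonded to N5. N5 is double bonded to the other nitrogen, which bears a hydrogen. In partner A, C6 carries an amino group and is double bonded to O2. Now the changes. N5-C6 forms. C3-O2 forms. C3-N5 breaks. C6-O2 drops to a single bond. The atom C3 moves from N5 to O2, and N5 ends up on C6. The product is `[H]/N=[N:5]\[CH:6](N)[O:2][CH:3](C)C`. At the transition state the reacting atoms C3, N5, C6 and O2 form a ring of four atoms.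

The forecaster reasoned that a four-membered cyclic transition state moving a saturated carbon should be costly. It expected C3 to sit between N5 and O2 with poor overlap to both. It thought the amino group on C6 would make the carbonyl less electrophilic. It expected N5 to be a weak nucleophile. The forecaster concluded that each of these points should add to the barrier, and it guessed one figure for it.

Then the position of the saddle point. The forecaster reasoned that the bonds lost and the bonds gained should nearly balance. It expected a central transition state from that balance. It expected C3 to stand equally far from N5 and O2. It guessed that both partial bonds would be stretched beyond normal single bonds, with one length for the two.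

Now the calculation. I want two things from it: the height, and how far each bond has gone. Barriers are counted from the separated molecules; unless something else is named they are given in electronic energy, in the gas phase, at ωB97M-V/def2-TZVP//B3LYP-D3(BJ)/def2-SVP. I begin by asking what the two partners pay and what they get back. The 30.9 kcal/mol of electronic energy to distort partner A, the 69.3 kcal/mol of electronic energy to distort partner B and the electronic interaction energy of -39.5 kcal/mol between them add up to the barrier of 60.7 kcal/mol in electronic energy above the separated molecules at B3LYP-D3(BJ)/def2-SVP in the gas phase. The electronic distortion energy of partner A at B3LYP-D3(BJ)/def2-SVP in the gas phase, 30.9 kcal/mol, is smaller than that of partner B, 69.3 kcal/mol. Now the height itself. On the geometries optimised at B3LYP-D3(BJ)/def2-SVP, the saddle point's and those of the minima on both sides, the barrier in electronic energy above the separated molecules in the gas phase comes to 60.7 kcal/mol at B3LYP-D3(BJ)/def2-SVP, 70.5 kcal/mol at M06-2X/def2-TZVP and 68.6 kcal/mol at ωB97M-V/def2-TZVP. The blind forecast of 52.0 kcal/mol for the barrier in electronic energy above the separated molecules at ωB97M-V/def2-TZVP//B3LYP-D3(BJ)/def2-SVP in the gas phase came out 16.6 kcal/mol too low.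

I turn to the geometry, and I take the breaking bond. The path opens with C3-N5 at 1.48 Å at the reactant end of the path, and the saddle point has C3-N5 at 2.22 Å at the transition state. The forecast of 2.05 Å for C3-N5 came out 0.17 Å too short.

The bond arriving on oxygen is next. The path closes with C3-O2 at 1.44 Å at the product end of the path, and the saddle point has C3-O2 at 2.23 Å at the transition state. The forecast of 2.05 Å for C3-O2 came out 0.18 Å too short.

I still have the new bond from N5 to C6. The saddle point has N5-C6 at 1.60 Å, and the path closes with N5-C6 at 1.51 Å at the product end of the path.

Lengths are settled. I move to bond orders and charges. Charges are IAO charges and bond orders are Wiberg bond orders in the IAO basis, at B3LYP-D3(BJ)/def2-SVP. The ring at the saddle point carries a bond order of 0.74 for N5-C6 at the transition state, a bond order of 0.33 for C3-O2 and a bond order of 0.32 for C3-N5. Beside them I set a bond order of 1.21 for C6-O2.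

Charges come next. I keep each atom beside its own value at the start of the path. On partner A, the path opens with -0.47 e on O2 at the reactant end of the path, and the saddle point has -0.58 e on O2 at the transition state. On partner B, the path opens with 0.01 e on C3 at the reactant end of the path, and the saddle point has 0.08 e on C3 at the transition state. Over the whole of each molecule, partner A has taken up 0.28 e of charge at the transition state, and partner B has given up 0.28 e of charge at the transition state.

How far has each bond come? I take them one at a time. N5-C6 has covered 82% of the way to its product bond order at the transition state. C3-N5 has covered 67% of the way to its product bond order. C3-O2 has covered 36% of the way to its product bond order. For the sequence, along the path C3-O2 lags behind N5-C6. On average the three forming and breaking bonds stand at 62% of their change in bond order at the transition state. That leaves the look of the transition state: the blind forecast that the transition state would be central does not hold: the transition state is late.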